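Start with what sits on the reacting atoms. Both reactions take the same three-atom partner, `[N-]=[N+]=O`, and add it across a terminal alkyne, written out for the first member as `[N-:5]=[N+:7]=[O:2].COC(=O)C[C:9]#[CH:4]>>COC(=O)C[c:9]1[n:5][n:7][o:2][cH:4]1`. The alkyne of the second member is `[CH:4]#[C:9]c1ccncc1`. O2 closes onto C4, the alkyne end that carries hydrogen, and N5 closes onto C9, giving a ring of five atoms. The one change stands directly on C9, an atom that gains a bond. In the (methoxycarbonyl)methyl member a saturated methylene end joins C9 to the ester group. In the 4-pyridyl member the ring sits directly on C9, with the ring nitrogen para to that link.

The forecaster reasoned that the saturated link would cut the ester group off from the triple bond. It judged that this alkyne would behave almost like a simple alkyl acetylene. The forecaster expected the conjugated 4-pyridyl ring to spread out the charge and radical character developing on C9. The forecaster expected the ring nitrogen to pull electron density and lower the alkyne's unoccupied orbital, which would suit the low-lying occupied orbital of the partner. Both effects would point the same way, and the forecaster concluded that the 4-pyridyl member would have the lower barrier by a moderate gap.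

Unless something else is named, barriers are counted from the separated molecules and given in electronic energy, in the gas phase, at ωB97M-V/def2-TZVP//B3LYP-D3(BJ)/def2-SVP. The blind forecast that the 4-pyridyl member would have the lower barrier does not hold: the barrier in electronic energy above the separated molecules at ωB97M-V/def2-TZVP//B3LYP-D3(BJ)/def2-SVP in the gas phase for the (methoxycarbonyl)methyl member, 28.6 kcal/mol, is lower than that for the 4-pyridyl member, 29.8 kcal/mol. As for the size of the gap, the blind forecast of 2.0 kcal/mol for the gap by which the 4-pyridyl member would lie below the other, both barriers taken in electronic energy above the separated molecules at ωB97M-V/def2-TZVP//B3LYP-D3(BJ)/def2-SVP in the gas phase, came out 3.2 kcal/mol too large. In the calculation, the barrier in electronic energy above the separated molecules at ωB97M-V/def2-TZVP//B3LYP-D3(BJ)/def2-SVP in the gas phase of the 4-pyridyl member lies 1.2 kcal/mol above that of the (methoxycarbonyl)methyl member.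

Now to the transition states, taken member by member. By bond order is meant the Wiberg bond order in the IAO basis, by charge the IAO charge, at B3LYP-D3(BJ)/def2-SVP. C9 carries the changed group, and the bond to ask about is N5-C9, with O2-C4 as its partner at the other end of the alkyne. N5-C9 and O2-C4 are about equally far along at the transition state of the (methoxycarbonyl)methyl member, and at the transition state of the 4-pyridyl member, N5-C9 and O2-C4 are about equally far along. Along the path, the transition state is early in both members. The two members are about the same in the mean share of their change in bond order that the two forming bonds have made, the charge on O2, the charge on N5, the charge on C4, the charge on C9 and the synchronicity, all at the transition state.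

For the finished ring, the reaction energy in electronic energy between the separate, relaxed molecules of the two sides at ωB97M-V/def2-TZVP//B3LYP-D3(BJ)/def2-SVP in the gas phase for the (methoxycarbonyl)methyl member, -47.8 kcal/mol, is lower than that for the 4-pyridyl member, -45.2 kcal/mol. The geometry step supplies its own pair of barriers: the barrier in electronic energy above the separated molecules at B3LYP-D3(BJ)/def2-SVP in the gas phase for the (methoxycarbonyl)methyl member, 23.4 kcal/mol, is lower than that for the 4-pyridyl member, 24.6 kcal/mol.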